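In `COC(=O)[N-:2]/[N+:9](C)=[N:3]/C` a chain of three nitrogens runs from N2 through N9 to N3. N2 carries the ester group and the formal negative charge, N9 carries a methyl group and the formal positive charge, and N3 carries a methyl group. In `C[C:7]#[C:4]C(F)(F)F` the triple bond joins C4, which bears the trifluoromethyl group, to C7, which bears a methyl group.

The two ends of the chain can meet the two alkyne carbons in two ways. Path 2 joins N3 to C4 and N2 to C7 and gives `COC(=O)[N:2]1[C:7](C)=[C:4](C(F)(F)F)[N:3](C)[N:9]1C`. Path 1 joins N3 to C7 and N2 to C4 and gives `COC(=O)[N:2]1[C:4](C(F)(F)F)=[C:7](C)[N:3](C)[N:9]1C`. Each product holds a five-membered ring of N2, N9, N3 and the two alkyne carbons. In both products N3-N9 drops to a single bond, and the link between C4 and C7, a triple bond in the alkyne, is a double bond in the ring. The fork therefore decides one thing: whether the carbon with the trifluoromethyl group ends up bonded to N3 or to N2.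

The forecaster reasoned that N2 would be the nucleophilic terminus and N3 the terminus accepting electron density. It reasoned that the trifluoromethyl group would let C4 tolerate negative charge, and that a nucleophile would attack the remote carbon C7. The forecaster judged that path 1 would be electronically mismatched. The forecaster thought that path 1 would also place the trifluoromethyl group next to the ester-bearing nitrogen, and that this would reinforce the electronic preference. The forecaster expected that path 2 would have the lower barrier, and it guessed a figure for the gap.

Unless something else is named, an energy here is an electronic energy at ωB97M-V/def2-TZVP on geometries from B3LYP-D3(BJ)/def2-SVP in the gas phase, and a barrier is counted from the separated molecules. As to the ordering of the two paths, the blind forecast that path 2 would have the lower barrier holds: the barrier in electronic energy above the separated molecules at ωB97M-V/def2-TZVP//B3LYP-D3(BJ)/def2-SVP in the gas phase on path 2, 10.1 kcal/mol, is lower than that on path 1, 13.5 kcal/mol. The blind forecast of 2.0 kcal/mol for the gap by which path 2 would lie below the other, both barriers taken in electronic energy above the separated molecules at ωB97M-V/def2-TZVP//B3LYP-D3(BJ)/def2-SVP in the gas phase, came out 1.4 kcal/mol too small, which counts as a hit.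

Placed on one scale, the barrier in electronic energy above the separated molecules at ωB97M-V/def2-TZVP//B3LYP-D3(BJ)/def2-SVP in the gas phase of path 1 lies 3.4 kcal/mol above that of path 2. Path 2 is favoured over path 1, of the paths computed.

Now for the transition states themselves, and for how far each has come. By bond order is meant the Wiberg bond order in the IAO basis, by charge the IAO charge, at B3LYP-D3(BJ)/def2-SVP. On the position of the two saddle points, the transition state is early in both paths. How evenly do the two new bonds share the work? N2-C7 and N3-C4 are about equally far along at the transition state of path 2, and N2-C4 and N3-C7 are about equally far along at the transition state of path 1. The two paths are about the same in the mean share of their change in bond order that the two forming bonds have made and the synchronicity, all at the transition state.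

The charges come next, beginning with the two ends of the nitrogen chain. At the ester-bearing end, the charge on N2 at the transition state of path 2, -0.26 e, is more negative than that at the transition state of path 1, -0.23 e. At the methyl-bearing end, the charge on N3 at the transition state of path 1, -0.17 e, is more negative than that at the transition state of path 2, -0.14 e. Among the alkyne carbons one finds a charge of -0.16 e on C4 at the transition state of path 2 and a charge of 0.07 e on C7. The same two atoms then show a charge of -0.11 e on C4 at the transition state of path 1 and a charge of 0.01 e on C7.

For the two ring products, the reaction energy in electronic energy between the separate, relaxed molecules of the two sides at ωB97M-V/def2-TZVP//B3LYP-D3(BJ)/def2-SVP in the gas phase on path 1, -64.2 kcal/mol, is higher than that on path 2, -66.7 kcal/mol. A second pair of barriers comes from the level of the geometries, where the barrier in electronic energy above the separated molecules at B3LYP-D3(BJ)/def2-SVP in the gas phase on path 1, 6.5 kcal/mol, is higher than that on path 2, 2.9 kcal/mol.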